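Student: How can one diene and one aldehyde give four different rings, and what tells those four apart?

Tutor: Which quantity goes along with the barrier across the four paths? Begin with the structures. The diene `C/[CH:7]=[CH:1]/[CH:5]=[CH2:8]` has two ends: C7, which bears the methyl group, and C8, a methylene end. The partner `CN(C)C(=O)C[CH:3]=[O:2]` brings the double bond between C3 and O2, and C3 carries a methylene that leads to the dimethylamide group. Each end of the diene bonds to one atom of that double bond, and the product holds a ring of six atoms.

There are two ways to pair the atoms. On the meta paths, as in `C/[CH:7]=[CH:1]/[CH:5]=[CH2:8].CN(C)C(=O)C[CH:3]=[O:2]>>CN(C)C(=O)C[C@H:3]1[CH2:8][CH:5]=[CH:1][C@H:7](C)[O:2]1`, C8-C3 forms and C7-O2 forms. On the ortho paths, as in `C/[CH:7]=[CH:1]/[CH:5]=[CH2:8].CN(C)C(=O)C[CH:3]=[O:2]>>CN(C)C(=O)C[C@H:3]1[C@H:7](C)[CH:1]=[CH:5][CH2:8][O:2]1`, C7-C3 forms and C8-O2 forms. In the same step C3-O2 drops to a single bond, C8-C5 drops to a single bond, C1-C7 drops to a single bond, and C5-C1 rises to a double bond. Each pairing then goes by two names, exo and endo, with the same bonds: `C[C@H:7]1[CH:1]=[CH:5][CH2:8][C@H:3](CC(=O)N(C)C)[O:2]1` from exo meta, `C[C@H:7]1[CH:1]=[CH:5][CH2:8][C@@H:3](CC(=O)N(C)C)[O:2]1` from endo meta, `C[C@@H:7]1[CH:1]=[CH:5][CH2:8][O:2][C@H:3]1CC(=O)N(C)C` from exo ortho and `C[C@@H:7]1[CH:1]=[CH:5][CH2:8][O:2][C@@H:3]1CC(=O)N(C)C` from endo ortho. The products of each pairing differ in the configuration drawn at C3. Which of the four has the lowest barrier? And how long are the new bonds where the paths reach their transition states?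

At each transition state the reacting atoms form a ring of six atoms. For the meta pairing the optimised structures have C8-C3 at 2.02 Å and C7-O2 at 2.10 Å at the transition state of the exo meta path, and C8-C3 at 1.99 Å and C7-O2 at 2.10 Å at the transition state of the endo meta path. For the ortho pairing they have C7-C3 at 2.08 Å and C8-O2 at 2.01 Å at the transition state of the exo ortho path, and C7-C3 at 2.05 Å and C8-O2 at 2.03 Å at the transition state of the endo ortho path.

How high are the barriers? Energies are given in electronic energy at ωB97M-V/def2-TZVP//B3LYP-D3(BJ)/def2-SVP in the gas phase and a barrier is counted from the separated molecules, unless something else is named. In rising order of the barrier in electronic energy above the separated molecules at ωB97M-V/def2-TZVP//B3LYP-D3(BJ)/def2-SVP in the gas phase: the exo meta path, 20.2 kcal/mol; the endo meta path, 21.5 kcal/mol; the endo ortho path, 23.5 kcal/mol; the exo ortho path, 24.7 kcal/mol. Those four span a range of 4.5 kcal/mol between the lowest and the highest value of the barrier in electronic energy above the separated molecules at ωB97M-V/def2-TZVP//B3LYP-D3(BJ)/def2-SVP in the gas phase in the series. Within the meta pairing, the barrier in electronic energy above the separated molecules at ωB97M-V/def2-TZVP//B3LYP-D3(BJ)/def2-SVP in the gas phase of the endo meta path lies 1.3 kcal/mol above that of the exo meta path. For that pair, the exo meta path is favoured over the endo meta path, of the paths computed.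

Now look again at the transition states. Charges are IAO charges and bond orders are Wiberg bond orders in the IAO basis, at B3LYP-D3(BJ)/def2-SVP. Which new bond has come further on the meta paths? At the transition state of the exo meta path, C8-C3 is further along than C7-O2, and at the transition state of the endo meta path, C8-C3 is further along than C7-O2. As for the place along each path, the transition state is central in all four paths.

How are the charges laid out at the diene ends? The calculation places -0.30 e on C8 at the transition state of the exo meta path and 0.03 e on C7. Beside these stand -0.14 e on C7 at the transition state of the exo ortho path and -0.12 e on C8.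

And O2? On the meta pairing it carries -0.49 e on O2 at the transition state of the exo meta path, and -0.48 e on O2 at the transition state of the endo meta path. On the ortho pairing it carries -0.45 e on O2 at the transition state of the exo ortho path, and -0.46 e on O2 at the transition state of the endo ortho path. Does the charge on O2 go along with the barrier?

Among the four paths, in every pair that differs in both, the lower barrier in electronic energy above the separated molecules at ωB97M-V/def2-TZVP//B3LYP-D3(BJ)/def2-SVP in the gas phase goes with the more negative charge on O2 at the transition state; in three further pairs the barrier differs though that charge does not.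

Now the reaction energies. Closing the ring comes with a reaction energy of -28.8 kcal/mol in electronic energy between the separate, relaxed molecules of the two sides at ωB97M-V/def2-TZVP//B3LYP-D3(BJ)/def2-SVP in the gas phase on the exo meta path. Beside it stands a reaction energy of -27.3 kcal/mol in electronic energy between the separate, relaxed molecules of the two sides at ωB97M-V/def2-TZVP//B3LYP-D3(BJ)/def2-SVP in the gas phase on the exo ortho path. Next comes a reaction energy of -29.8 kcal/mol in electronic energy between the separate, relaxed molecules of the two sides at ωB97M-V/def2-TZVP//B3LYP-D3(BJ)/def2-SVP in the gas phase on the endo meta path. Then comes a reaction energy of -26.8 kcal/mol in electronic energy between the separate, relaxed molecules of the two sides at ωB97M-V/def2-TZVP//B3LYP-D3(BJ)/def2-SVP in the gas phase on the endo ortho path. Does the reaction energy go along with the barrier?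

Among the four paths, in every pair that differs in both, the lower barrier in electronic energy above the separated molecules at ωB97M-V/def2-TZVP//B3LYP-D3(BJ)/def2-SVP in the gas phase goes with the lower reaction energy between the separate, relaxed molecules of the two sides; in two further pairs the barrier differs though the reaction energy does not.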